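The bonds that have to be made and broken can all be read from the atom labels of this reaction: `C[C:6]1=[C:5](C2CCCC2)[O:1][C:7](=[O:4])[C:2]1=[O:8]>>C[C:6]([C:5](C1CCCC1)=[O:1])=[C:2]=[O:8].[C-:7]#[O+:4]`. As drawn, from left to right, this step is a loss of carbon monoxide from a furan-2,3-dione to an alpha-oxoketene.

Two bonds have to break, O1-C7 and C7-C2; every other change is a change of bond order between atoms already joined. The starting material is a five-membered ring of O1, C5, C6, C2 and C7, with one oxygen and four carbons. C7 is a carbonyl carbon: it carries O4 by a double bond and is tied to the ring oxygen O1 on one side and to C2 on the other. C2 is a second carbonyl carbon, bearing O8, so two carbonyl groups stand side by side in the ring. The ring double bond runs between C5 and C6. C6 bears a methyl group, and C5 bears, besides O1, a cyclopentyl group attached through one of its ring carbons. None of the four carbons of the five-membered ring carries a hydrogen. The methyl and cyclopentyl groups keep their places on C6 and C5 through the step, and the cyclopentane ring is untouched.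

Cutting both bonds at C7 releases that carbon with O4 as carbon monoxide, and C7-O4 rises to a triple bond. What remains is an open chain. O1 is now bonded to C5 alone: O1-C5 rises to a double bond, giving a ketone, and C6-C5 drops to a single bond. C2-C6 rises to a double bond, and C2 now carries two double bonds, one to O8 and one to C6, as the ketene unit.

Electronic energies in the gas phase, barriers from the reactant at its lowest located minimum; both levels on geometries from B3LYP-D3(BJ)/def2-SVP. At M06-2X/def2-TZVP this step's barrier is 32.7 kcal/mol, at ωB97M-V/def2-TZVP 32.1 kcal/mol: a move by -0.6 kcal/mol. Eight of ten of the 219 steps of its class computed alike show a move between -1.5 kcal/mol and -0.4 kcal/mol, with a median of -1.0 kcal/mol: this step lies inside that span. What to allow for on a next step of this class computed alike: 0.6 kcal/mol around the barrier at M06-2X/def2-TZVP with the class's median added, as in eight of ten or more of these steps. For this step too the sum came within the allowance: 31.7 kcal/mol, 0.4 kcal/mol from its barrier at ωB97M-V/def2-TZVP.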